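Notes to self on the insertion of `[CH-:4]=[NH2+:7]` into `C/C=C(/C)[CH2:8]C`. Start with what the drawings show. The small partner is two heavy atoms: C4, drawn with a formal negative charge and carrying one hydrogen, doubly bonded to N7, which is drawn with a formal positive charge and carries two hydrogens. The other partner is an alkene with a methyl group on each alkene carbon. C8 is the methylene carbon attached directly to the substituted alkene carbon, and it also carries a methyl group. H8 is one of the hydrogens on C8.

The labelled reaction is `[CH-:4]=[NH2+:7].C/C=C(/C)[CH2:8]C>>C/C=C(/C)[CH:8](C)[CH2:4][NH2:7]`. Reading it off: C8-H8 breaks, C4-H8 forms, C4-C8 forms. C4 ends up between C8 and H8, and the product `C/C=C(/C)[CH:8](C)[CH2:4][NH2:7]` has a plain amino group on a methylene carbon. The C4-N7 bond is drawn double in the reactant and drops to a single bond in the product. At the transition state C4, H8 and C8 make up a three-membered ring, with N7 outside it.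

Questions to carry along the path. Where in the stretch of bond changes does the transition state lie? How do the hydrogen transfer and the new carbon-carbon bond stand relative to each other there? Do the bonds change in separate episodes? How high is the barrier?

Two conventions are needed at this point: bond orders are Wiberg bond orders in the IAO basis, and energies are given in electronic energy at B3LYP-D3(BJ)/def2-SVP in the gas phase, unless something else is named, and a barrier is counted from the complex of the two partners.

The place to look on the way up is the hydrogen, held between its old carbon and its new one. In the calculation, 51% into the stretch of the path in which the bonds change, the electronic energy at B3LYP-D3(BJ)/def2-SVP in the gas phase stands at 15.5 kcal/mol above the complex of the two partners; C4-H8 is 1.34 Å long (bond order 0.46), C4-C8 is 2.49 Å long (0.27), C8-H8 is 1.31 Å long (0.48). Worth noting for H8 that C4-H8 reaches half of its change at 51% of the stretch of the path in which the bonds change, and C8-H8 reaches half of its change at 51% of that stretch. For the carbon-carbon contact, C4-C8 reaches half of its change at 65% of that stretch.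

Next, the location of the top. The computed path shows that the transition state comes at 54% of that stretch, and judged by how far the bond changes have come, the transition state is central. How do the three bonds compare at that point? C4-H8 is further along than C4-C8 at the transition state. Likewise, at the transition state, C8-H8 is further along than C4-C8. On the question of separate episodes, along the path the bonds change in one stage.

Now the height. The path's own top corresponds to a 16.7 kcal/mol barrier in electronic energy above the complex of the two partners at B3LYP-D3(BJ)/def2-SVP in the gas phase. A single-point energy on the same geometries yields a 26.6 kcal/mol barrier in electronic energy above the complex of the two partners at ωB97M-V/def2-TZVP//B3LYP-D3(BJ)/def2-SVP in the gas phase.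

What remains to look at is the product end, where the thing to check is the distance between C4 and C8 and what is left between C8 and H8. Near the end of the stretch, 99% into the stretch of the path in which the bonds change, the electronic energy at B3LYP-D3(BJ)/def2-SVP in the gas phase stands at 27.3 kcal/mol below the complex of the two partners; C4-H8 is 1.10 Å long (bond order 0.96), C4-C8 is 1.95 Å long (0.80), C8-H8 is 2.46 Å long (0.00).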